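Student: How high is the barrier when `CC1NN1C` hands a hydrogen and a methyl group to `C=O`, and what does the saddle point look like?

Tutor: Let us begin where a forecaster began who had only the drawn structures. The forecaster thought at once of the methyl group as the decisive feature. It reasoned that a saturated carbon handed from one atom to another would have to take on a five-coordinate arrangement. Both of its partial bonds should then be long and weak. The forecaster argued that such a carbon shift should cost more than a hydrogen shift. The hydrogen transfer to oxygen was thought to be the easy arm, and the forecaster expected the oxygen-hydrogen contact to be short at the saddle point. It reasoned that this ease could not make up for the cost of the methyl arm. The small aldehyde was, in the forecaster's view, the best acceptor one could wish for, which it thought would keep the barrier from being higher. The forecaster concluded that the barrier should be high and that the nitrogen-carbon bond should be clearly stretched. The forecaster judged bond making and bond breaking to be about equally advanced, so it expected a central transition state.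

Now read the structures yourself. The labelled reaction is `CC1[NH:2][N:5]1[CH3:3].[O:8]=[CH2:1]>>CC1[N:2]=[N:5]1.[OH:8][CH2:1][CH3:3]`. In the reactant `CC1[NH:2][N:5]1[CH3:3]`, N2 carries H2 and N5 carries the methyl carbon C3, and the two nitrogens share a ring of three atoms with one carbon. In the products, C1-C3 forms and O8-H2 forms, which gives `[OH:8][CH2:1][CH3:3]`. N5-C3 breaks and N2-H2 breaks. N2-N5 rises to a double bond, and C1-O8 drops to a single bond. The ring product is `CC1[N:2]=[N:5]1`. At the transition state the reacting atoms form a ring of six atoms.

The saddle point and the energies are the RGD1 data set's: electronic energies at B3LYP-D3/TZVP in the gas phase, each side as the set optimised it, each molecule on its own. The set assigned the saddle point to this reaction with a trained classifier and reports no path followed from it at a DFT level. Bond orders (Wiberg, IAO basis) and IAO charges are ours, at B3LYP-D3(BJ)/def2-SVP on the set's geometries.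

Take the methyl arm to begin with. The optimised saddle point has N5-C3 measuring 2.26 Å at the transition state, and the forecast of 2.10 Å for N5-C3 came out 0.16 Å too short. On the other side of that carbon the geometry shows C1-C3 measuring 2.27 Å. The bond orders for this arm are an N5-C3 bond order of 0.42 and a C1-C3 bond order of 0.39.

Next comes the hydrogen arm. Here the computed structure has O8-H2 measuring 1.33 Å. The forecast of 1.30 Å for O8-H2 came out 0.03 Å too short, which counts as a hit. The bond that H2 gives up appears with N2-H2 measuring 1.15 Å. Setting the two breaking bonds side by side, the bond order of N2-H2 at the transition state, 0.58, is larger than that of N5-C3, 0.42.

The two bonds that only change their order belong to the same picture. They show an N2-N5 bond order of 1.41 at the transition state and a C1-O8 bond order of 1.51.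

How far has each bond come at the saddle point? For the methyl arm, N5-C3 stands at 59% of its change in bond order, and C1-C3 stands at 39% of its change in bond order. For the hydrogen arm, N2-H2 stands at 36% of its change in bond order, and O8-H2 stands at 35% of its change in bond order. Between the two arms, N5-C3 is further along than O8-H2 at the transition state. Over the whole set, the four forming and breaking bonds have made 42% of their change in bond order on average at the transition state. The same analysis yields a synchronicity of 0.87 at the transition state. As to where that places the saddle point between the two sides: the blind forecast that the transition state would be central holds: this is a central transition state.

That leaves the energies you asked about. Between reactants and products the calculation finds a reaction energy of -6.4 kcal/mol. The back reaction has a reverse barrier of 73.8 kcal/mol above the separate products. In the forward direction the result is a barrier of 67.5 kcal/mol above the separate reactants, and the blind forecast of 52.0 kcal/mol for the barrier came out 15.5 kcal/mol too low. A second calculation, at the more reliable ωB97M-V/def2-TZVP//B3LYP-D3(BJ)/def2-SVP and with each molecule at its lowest located minimum, gives this step a reaction energy of -14.6 kcal/mol.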